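Take the drawing first and look at what sits on the atoms that react: `CC[N+:6](=[CH2:2])[O-:9].CS(=O)(=O)/[N:8]=[CH:4]/C>>CC[N:6]1[CH2:2][N:8](S(C)(=O)=O)[C@@H:4](C)[O:9]1`. The left-hand molecule, `CC[N+:6](=[CH2:2])[O-:9]`, carries an ethyl group on N6, and N6 also holds O9 and the methylene end C2. C2 bears two hydrogens and nothing else. N6 is drawn with a formal plus charge and O9 with a formal minus charge, on neighbouring atoms. The partner, `CS(=O)(=O)/[N:8]=[CH:4]/C`, has a methanesulfonyl group on N8: the sulfur stands right next to the reacting nitrogen and bears two oxygens and a methyl group of its own. At the other end of the double bond, C4 holds one hydrogen and a methyl group.

The step drawn here, read from left to right, is a 1,3-dipolar cycloaddition of a nitrone to an imine.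

Two bonds form. C2-N8 joins the methylene end of the nitrone to the nitrogen that bears the methanesulfonyl group, and O9-C4 joins the nitrone oxygen to the imine carbon that bears the methyl group. The C2-N6 double bond drops to a single bond, and the N8-C4 double bond drops to a single bond. The N6-O9 bond is drawn single on both sides of the arrow. Every atom of the two partners ends up in `CC[N:6]1[CH2:2][N:8](S(C)(=O)=O)[C@@H:4](C)[O:9]1`. Its ring runs from N6 to C2, on to N8, on to C4, on to O9 and back to N6. The groups stay where they were: the ethyl group on N6, the methanesulfonyl group on N8, the methyl group and the hydrogen on C4, the two hydrogens on C2. O9 bears no group and links N6 to C4. C2 now stands between the two nitrogens, and C4 between N8 and O9. The formal charges on N6 and O9 are gone in the product as drawn. C4 has four different neighbours, namely hydrogen, the methyl group, N8 and O9, and the drawing gives it one configuration. The transition state is endo, and there the reacting atoms C2, N8, C4, O9 and N6 form a ring of five atoms.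

Energies are electronic, at B3LYP-D3(BJ)/def2-SVP in the gas phase, counted from the complex of the two partners; how far a bond has come means the share made of its change in Wiberg bond order between the path's two ends. 8.4 kcal/mol up to the saddle point, -12.7 kcal/mol from end to end of the path. The saddle point in numbers: C2-N8 2.18 Å (bond order 0.31) and O9-C4 1.73 Å (bond order 0.58). There the two forming bonds have come 46% of their way on the mean; in its class, 39 steps computed alike, the median is 44% and eight of ten lie between 39% and 47%: this step lies at the upper edge of that span, within a point of its end. Cut in two at their median reaction energy, -12.6 kcal/mol, these steps part so: the more downhill half has its saddle points at a median of 43%, the other half at 46%: in this class the bonds have come less far at the saddle points of the more downhill steps; this step is of the more downhill half. Taken class by class, 116 classes computed alike: the classes' saddle points lie at a median of 27% in the third with the most downhill median reaction energies (-107.7 kcal/mol to -31.9 kcal/mol), 40% in the middle third, 51% in the third at the uphill end (-6.0 kcal/mol to +37.8 kcal/mol); this step's class, at -12.6 kcal/mol, belongs to the middle third; for related steps textbooks know this direction, the more downhill the earlier the saddle point, as the Hammond postulate. Within 5 points of the median of this step's class: there lie eight of ten or more of its steps, and so much a next step of the class has to allow for; less far the more downhill that next step is.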